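Bonds to be made and broken, labels read straight off the drawing: `C[N:2]1[C:9](=[O:7])[C:1](=O)[C:3](Cl)=[C:6]1C(=O)C(F)(F)F>>C/[N:2]=[C:6](\C(=O)C(F)(F)F)[C:3](Cl)=[C:1]=O.[C-:9]#[O+:7]`.

The step drawn here, read from left to right, is a loss of carbon monoxide from a pyrrole-2,3-dione to an imidoylketene.

Start with what goes: N2-C9 breaks and C9-C1 breaks. Both cuts meet at C9, and that carbon leaves the ring with O7 as its one partner. Now what is new on the right: no pair of atoms that was apart on the left is joined there. The new bonding sits on pairs already linked. N2-C6 rises to a double bond, C1-C3 rises to a double bond, C9-O7 rises to a triple bond, and C3-C6 drops to a single bond.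

Left side, one molecule: `C[N:2]1[C:9](=[O:7])[C:1](=O)[C:3](Cl)=[C:6]1C(=O)C(F)(F)F`, a five-membered ring of one nitrogen and four carbons. Note what hangs on the reacting atoms there. N2 carries a methyl group, C3 a chlorine, and C6 a trifluoroacetyl group. C1 has a doubly bonded oxygen of its own, which has no label in the drawing, and C9 has O7 in the same way.

Right side, two molecules. The larger is `C/[N:2]=[C:6](\C(=O)C(F)(F)F)[C:3](Cl)=[C:1]=O`, an open chain with no ring left in it. Its N2 end is an imine nitrogen, and C1 has two double bonds, one to C3 and one to its oxygen. The other is `[C-:9]#[O+:7]`, carbon monoxide, made of C9 and O7, with a formal minus charge on C9 and a formal plus charge on O7.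

Everything here is at B3LYP-D3(BJ)/def2-SVP in the gas phase, the geometries and harmonic frequencies too; in this class one molecule becomes two; the two reaction energies told here are taken between the separate, relaxed molecules of the two sides, as the product side's energy less the reactant side's; free energies are for ideal gases at 298.15 K, each species at 1 atm.

A correction of -17.6 kcal/mol leads from this step's reaction energy of 43.7 kcal/mol in electronic energy to 26.1 kcal/mol in free energy.

One molecule ends as two, so vibration has turned into free motion: the entropy term alone comes to -14.5 kcal/mol; beside the entropy term stands -3.1 kcal/mol of zero-point energy and thermal enthalpy.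

Taking every class together, over 8,144 computed steps in which one molecule becomes two, none larger than 24 non-hydrogen atoms, -15.1 kcal/mol is the median correction, and from -17.1 kcal/mol to -13.3 kcal/mol lie four in five; where no class is known, take 15.1 kcal/mol off the electronic reaction energy and keep a margin of 2.0 kcal/mol. That margin comes from the steps counted, most of which lose a small molecule, and does not hold for every class: many steps that split a molecule take off about 18 kcal/mol.

For the 226 steps counted in this class alone the correction has a median of -16.5 kcal/mol and spans -17.0 kcal/mol to -15.8 kcal/mol in four cases of five; the step told here stands under that range.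

Knowing the class sharpens the estimate: take 16.5 kcal/mol off the electronic reaction energy of a further step to reach the one in free energy, margin 0.7 kcal/mol (how far that range reaches from its median); both margins are on the correction between the two kinds of energy, neither on the level's own error.

Worked on this step, the rule by the count of molecules gives 28.6 kcal/mol; computed: 26.1 kcal/mol; 2.5 kcal/mol apart, outside the count's margin of 2.0 kcal/mol.

Worked with the class's median, 43.7 kcal/mol less 16.5 kcal/mol comes to 27.2 kcal/mol, 1.1 kcal/mol from the computed 26.1 kcal/mol, outside the class's margin of 0.7 kcal/mol; of the two the class's rule lands nearer. This step's electronic reaction energy is better taken from ωB97M-V/def2-TZVP, which on the same geometries gives +32.3 kcal/mol.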